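Let us begin with what we can read off the structures as drawn. We put the 3-fluorophenyl member on the board first, `C/[CH:5]=[CH:6]/[CH:7]=[CH:3]/Cl.Fc1cccc([CH:1]=[O:8])c1>>C[C@@H:5]1[CH:6]=[CH:7][C@H:3](Cl)[C@H:1](c2cccc(F)c2)[O:8]1`. The diene `C/[CH:5]=[CH:6]/[CH:7]=[CH:3]/Cl` carries a chlorine on C3 and a methyl group on C5. The aldehyde `[O:8]=[CH:1]c1cccc(F)c1` brings its carbonyl carbon C1 and its oxygen O8. Two bonds form, C3-C1 and C5-O8, and the reacting atoms make a ring of six atoms in an endo transition state. C1-O8 drops to a single bond, C3-C7 and C6-C5 drop to single bonds, and C7-C6 rises to a double bond.

Now we make our one change. The diene stays, and the aldehyde becomes `[O:8]=[CH:1]C(F)F`, the difluoromethyl member. The group that varies stands directly on C1, and C1 is one end of the new bond C3-C1.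

What might that do? The forecaster reasoned that the aryl group would conjugate with the carbonyl and that this conjugation would be lost as C1 pyramidalizes. The forecaster judged the meta fluorine too weak an acceptor to change this much. The forecaster argued that the difluoromethyl group would make C1 markedly more electrophilic and would have no conjugation to give up. The forecaster expected the difluoromethyl member to have the lower barrier and put a figure on the gap.

Unless the sentence names something else, read every energy as electronic energy at ωB97M-V/def2-TZVP on geometries from B3LYP-D3(BJ)/def2-SVP in the gas phase and every barrier as measured from the separated molecules. The blind forecast that the difluoromethyl member would have the lower barrier holds: the barrier in electronic energy above the separated molecules at ωB97M-V/def2-TZVP//B3LYP-D3(BJ)/def2-SVP in the gas phase for the difluoromethyl member, 19.2 kcal/mol, is lower than that for the 3-fluorophenyl member, 21.3 kcal/mol. As to the size of the gap, the blind forecast of 4.0 kcal/mol for the gap by which the difluoromethyl member would lie below the other, both barriers taken in electronic energy above the separated molecules at ωB97M-V/def2-TZVP//B3LYP-D3(BJ)/def2-SVP in the gas phase, came out 1.9 kcal/mol too large, which counts as a hit. For the pair on our board, the barrier in electronic energy above the separated molecules at ωB97M-V/def2-TZVP//B3LYP-D3(BJ)/def2-SVP in the gas phase of the 3-fluorophenyl member lies 2.1 kcal/mol above that of the difluoromethyl member.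

Now we look at each transition state in turn. The bond orders are of Wiberg's kind, in the IAO basis and the charges are IAO charges, at B3LYP-D3(BJ)/def2-SVP. The group stands on C1, and the bond to ask about is C3-C1, with C5-O8 as its partner. We take the 3-fluorophenyl member, where C3-C1 and C5-O8 are about equally far along at the transition state of the 3-fluorophenyl member. Putting both members on the board, the two forming bonds have made 45% of their change in bond order on average at the transition state of the 3-fluorophenyl member, while the two forming bonds have made 40% of their change in bond order on average at the transition state of the difluoromethyl member. How evenly do the two bonds change? The synchronicity at the transition state of the 3-fluorophenyl member, 0.99, is larger than that at the transition state of the difluoromethyl member, 0.79. And where on the path do we stand? The transition state is central in both members.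

Next come the charges, starting at the diene ends. The two members are about the same in the charge on C3 and the charge on C5, all at the transition state. We move to the carbonyl atoms. There the 3-fluorophenyl member shows C1 with a charge of 0.15 e at the transition state of the 3-fluorophenyl member and O8 with a charge of -0.45 e. The difluoromethyl member shows C1 with a charge of 0.13 e at the transition state of the difluoromethyl member and O8 with a charge of -0.47 e.

Where does the step end? The reaction energy in electronic energy between the separate, relaxed molecules of the two sides at ωB97M-V/def2-TZVP//B3LYP-D3(BJ)/def2-SVP in the gas phase for the 3-fluorophenyl member, -25.5 kcal/mol, is higher than that for the difluoromethyl member, -34.5 kcal/mol. For the last line on our board, the barrier in electronic energy above the separated molecules at B3LYP-D3(BJ)/def2-SVP in the gas phase for the difluoromethyl member, 12.7 kcal/mol, is lower than that for the 3-fluorophenyl member, 16.2 kcal/mol.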